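`C1(c2c[cH:9][c:6](-[c:2]3[c:7]([c:1](C)c[o:5]3)[C:8]([OH:12])=[O:10])[c:3]([OH:11])c2CCC1)(C)C`

This molecule has three rings: a benzene ring fused to a saturated carbon ring, and a furan hanging off the benzene ring. The saturated ring carries a pair of methyl groups on one carbon and sits away from C6. The furan carries a methyl group on C1, beside C7, and a carboxylic acid, while the benzene ring carries a hydroxy group. A single bond joins C6 of the benzene ring to C2 of the furan. Here is the drawing: `C1(c2c[cH:9][c:6](-[c:2]3[c:7]([c:1](C)c[o:5]3)[C:8]([OH:12])=[O:10])[c:3]([OH:11])c2CCC1)(C)C`. The bond C6-C2 is the moving part, and start and end are drawn alike. The step is a rotation around the bond between two aromatic rings, through the flat form. Next to the axis, C7 bears an acyl carbon, O5 is bare, C3 bears a hydroxy group and C9 bears a hydrogen. In the flat form C3 lines up with O5, and C9 with C7. The neural network potential OrbMol v2 provided geometries and energies.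

The forecaster took the hydroxyl hydrogen H11 donating to the carbonyl oxygen O10 as the strongest single interaction open to the molecule in the gas phase, a hydrogen bond closing a wide loop. That loop could not close in a flat geometry, the forecaster reasoned, as the hydroxyl and the acid would collide, and the rings had to twist well apart, with C3 on the acid side and the acid still conjugated with the furan. Reaching the flat form, the forecaster thought, meant breaking that hydrogen bond and passing the perpendicular region, where conjugation was lost. The flat arrangement itself did not look badly strained to the forecaster: H11 could swing towards O5 for a weak contact, and the wide outer angles of the furan left room for the hydrogen on C9 beside the acid, which could tilt a little. The cost, in this view, was mainly the lost hydrogen bond plus lost conjugation, partly won back as the hydroxyl reoriented. On those grounds the forecaster committed to a moderate barrier.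

Values are gas-phase electronic energy, counted from the starting form, save where noted. The calculation shows a 3.9 kcal/mol barrier in electronic energy. The barrier comes from a single initial conformer. The same step carries a free energy barrier of 4.7 kcal/mol at 298 K (Grimme's treatment of low modes). The guess for the barrier in electronic energy, 7.0 kcal/mol, proved 3.1 kcal/mol too high.

Look next at how the rings sit against each other. The twist of one ring against the other reads 11° at the saddle point, against about 45° in the first minimum and about 45° in the second minimum. For the twist at the start the guess, 45°, equals what was computed. The torsion C3-C6-C2-C7 is 166° at the saddle point. C6-C2 passes from 1.46 Å in the first minimum to 1.47 Å in the transition state and to 1.46 Å in the second minimum. Then look at the two edges of the ring pair as they pass. On the edge where C3 faces O5, the closest contact at the transition state is H11···O5 at 1.77 Å. At the saddle point, where C9 meets C7, H9···O12 is down to 2.15 Å. One further motion belongs with this. The group joined through C7-C8 turns as well. Note the path taken here. A second flat form, C3 beside C7, was left out. Every figure above comes from one method. The potential stands in for ωB97M-V in def2-TZVPD. The two ends of the step then compare as follows. The end minus the start is 0.0 kcal/mol in electronic energy, too little to call one the lower. In free energy at 298 K, end minus start is 0.0 kcal/mol.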